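`C1CCC(C[CH2:2][N+:3]#[C-:4])C1`

The bonds to watch are C2-C4 and C2-N3 in `C1CCC(C[CH2:2][N+:3]#[C-:4])C1>>C1CCC(C[CH2:2][C:4]#[N:3])C1`. As drawn, from left to right, this step is a rearrangement of an isocyanide to a nitrile.

Start with the reactant, `[C-]#[N+]CCC1CCCC1`. It is a cyclopentane with one side chain of two methylene carbons, and the outer end of that chain carries an isocyano group. The ring is saturated, has five members, all of them carbon, and bears the chain on one ring carbon, while the other four ring carbons carry hydrogens alone.

Now the labels. C2 is the methylene carbon at the end of the chain, and its neighbours are the other methylene carbon, two hydrogens and N3. N3 is the nitrogen of the isocyano group: it carries a formal positive charge, it is joined to C2 on one side, and it is joined by a triple bond to C4 on the other. C4 is the terminal carbon, with a formal negative charge and N3 as its one neighbour. The chain is tied to the group through nitrogen, and the group's carbon stands free at the outer end.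

The change is confined to the end of the chain. C2-N3 breaks, and C2 keeps its two hydrogens and its methylene neighbour. C2-C4 forms, a new carbon-carbon bond. In the product, `[N:3]#[C:4][CH2:2]CC1CCCC1`, C4 bears C2 and N3, N3 is the terminal atom, and no atom carries a formal charge. The link between N3 and C4 is drawn triple on both sides of the arrow. The ring takes no part in the bond changes as drawn, and no hydrogen changes place.

Counted from the reactant at its lowest located minimum: electronic energies, gas phase, geometries from B3LYP-D3(BJ)/def2-SVP throughout. 43.1 kcal/mol at B3LYP-D3(BJ)/def2-SVP, 37.6 kcal/mol at ωB97M-V/def2-TZVP: this step's barrier moves by -5.5 kcal/mol between the two. The class's own record, 192 steps computed alike: a median move of -5.0 kcal/mol, eight of ten from -5.7 kcal/mol to -4.8 kcal/mol: this step lies inside that span. A next step of this class computed alike: its barrier at B3LYP-D3(BJ)/def2-SVP plus the class's median, give or take 0.7 kcal/mol, is what to expect at ωB97M-V/def2-TZVP: it held in eight of ten or more of these steps. For this step the sum is 38.1 kcal/mol and the barrier at ωB97M-V/def2-TZVP 37.6 kcal/mol: 0.5 kcal/mol apart, within the allowance.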